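Start with what hangs on the reacting atoms in `O=C(/[CH:4]=[CH:7]/c1[nH]cnc1)c1cc(OC)c(OC)c(OC)c1.[cH:3]1[cH:1][cH:9]o[cH:2]1>>COc1c(c(cc(C([C@H:4]2[C@H:7](c3[nH]cnc3)[C@@H:9]3O[C@H:2]2[CH:3]=[CH:1]3)=O)c1)OC)OC`. In the substrate, C4 and C7 are joined by a double bond. C4 carries a carbonyl group, and the carbon of that group bears a trimethoxyphenyl ring. C7 carries an imidazole ring. In the furan, C9 and C2 are the carbons next to the ring oxygen, and C1 and C3 lie between them.

Which bonds must change? Two bonds form, C7-C9 and C4-C2. C4-C7 turns into a single bond, C9-C1 and C3-C2 drop to single bonds, and C1-C3 becomes a double bond. As drawn, the step is a Diels-Alder reaction.

What would you expect from these structures? The forecaster reasoned that furan was a poor diene because the reaction would sacrifice the stabilisation of its ring. The forecaster thought the aryl ketone would activate the double bond only moderately. The forecaster reasoned that conjugation from the imidazole ring through to the ketone would stabilise the reactant. The forecaster expected that conjugation to be partly lost at the saddle point.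

And the geometry? The forecaster reasoned that the ketone would make C7 the electrophilic end, so the furan should attack there first. The forecaster expected C7-C9 to be the shorter forming bond, with negative charge developing at C4 and spreading into the carbonyl group. The forecaster thought the imidazole ring would weaken this polarisation somewhat. The forecaster judged that the unevenness between the two forming bonds should be moderate.

Now the calculation. The energies and geometries come from a neural network potential, OrbMol v2. The potential mimics ωB97M-V/def2-TZVPD. A small network trained on related steps at the potential's target DFT level corrected geometries and energies alike. Energies are gas-phase electronic energy, counted from the separated molecules.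

What does the saddle point look like? C7-C9 in the transition state, 2.00 Å, is shorter than C4-C2, 2.25 Å. The blind guess of 2.05 Å for C7-C9 at the transition state proved 0.05 Å too long. On the other forming bond, the guess of 2.40 Å for C4-C2 ended up 0.15 Å too long.

GFN2-xTB gave the Wiberg bond orders and the charges. How far have the bonds changed at the saddle point? For the forming bonds you read a bond order of 0.43 for C7-C9 at the saddle and a bond order of 0.29 for C4-C2. Between the alkene carbons you find a bond order of 1.36 for C4-C7. Around the furan ring you find a bond order of 1.29 for C9-C1, a bond order of 1.54 for C1-C3 and a bond order of 1.34 for C3-C2.

Which partner gives up electrons? The furan has given up electron density at the transition state, and the substrate has taken up electron density at the saddle point.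

How high is the climb? The calculation arrives at a barrier that comes to 18.7 kcal/mol. The blind forecast of 20.0 kcal/mol for the barrier came out 1.3 kcal/mol too high. The barrier belongs to one initial conformer.

And the product? For it you get a reaction energy of -12.1 kcal/mol, between the separated, relaxed molecules of the two sides. The carbonyl group on the alkene lies under the diene (endo), and the other approach is not told here.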